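Groups first, reading off `[O-][N+](c1ccc(cc1)[C@H]1C[C@H](C)OC(=O)[C:1]1=[CH2:6])=O.[CH:8]1CCCCC1>>C1CC[CH:8]([CH2:6][C:1]2C(O[C@@H](C)C[C@@H]2c2ccc(cc2)[N+](=O)[O-])=O)CC1`. C6 is a bare methylene carbon doubly bonded to C1. C1 sits in the lactone ring, joined to the ester carbonyl carbon and to the ring carbon that bears the nitrophenyl group. The methyl group sits on the carbon next to the ring oxygen. C8 is the radical carbon of the cyclohexyl radical `C1CCC[CH]C1`, carrying one hydrogen and two ring carbons.

The drawing shows an attack of a carbon radical on the unsubstituted end of an alkene that bears a carbonyl group.

One bond forms, C6-C8, and C6-C1 turns into a single bond. In the product the unpaired electron is drawn on C1.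

The forecaster reasoned that the cyclohexyl radical would act as a nucleophile and would attack C6. It reasoned that a strongly exergonic addition of matched polarity should have an early transition state. The forecaster argued that both partners would sit together in the reference state, so the entropy penalty of association should be mostly absent. It thought that giving up part of their dispersion attraction would add to the barrier. The forecaster concluded that an early transition state should leave C6-C8 long, beyond a normal single bond.

Now the transition state. The computed structure has C6-C8 of length 2.42 Å in the transition state and C6-C1 at 1.35 Å in the transition state. The guess of 2.31 Å for C6-C8 turned out 0.11 Å too short. For scale, the calculation also has C6-C1 measuring 1.33 Å at the reactant end, then C6-C1 at 1.49 Å at the path's product end and C6-C8 at 1.55 Å in the path's last minimum.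

How high is the barrier? Barriers start from the complex of both partners, as gas-phase free energy (Grimme's treatment of low modes, at 298 K and 1 atm). Both energies and geometries come from a neural network potential named OrbMol v2. For this step the computation gives a barrier of 3.1 kcal/mol. The blind guess of 6.5 kcal/mol for the barrier was 3.4 kcal/mol too high. A single arrangement and conformer of the partners was followed, and a lower one is not ruled out.

And where does the step land? Here the calculation returns a reaction energy that comes to -27.8 kcal/mol between the two end minima. The potential imitates ωB97M-V with def2-TZVPD.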